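Groups around the reacting atoms, read straight off the drawing: `C=[C:1](C)[C:6](=O)[C@@H:8](C)[C:2](=O)O>>C[CH:8]=[C:6]=O.C=[C:1](C)[C:2](=O)O`. The steps of its class are taken from two public data sets and computed anew: those in which the same pattern of bonds between the same elements forms, breaks and changes in order.

The reactant is one open chain with no ring, a beta-keto acid whose ketone carbon also carries an alkene carbon. C6 is that ketone carbon: it bears the carbonyl oxygen and sits between C1 and C8. C1 is the alkene carbon, with a terminal methylene double-bonded to it and a methyl group on it. C8 is the one stereocentre as drawn, and it carries a hydrogen, a methyl group, C6 and C2. C2 is the carbon of the carboxylic acid group, tied to the chain through C8 alone. Note to self: all four reacting atoms are carbons, and no hydrogen changes place in this step. The acid group stays whole, with both oxygens and its hydrogen on it, and the alkene of C1 stays as drawn.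

Two bonds break and one forms. C8-C2 breaks and C2-C1 forms, so the acid group changes carbon, from C8 to C1. C6-C1 breaks too, which parts the ketone carbon from the alkene carbon, so one molecule becomes two. C8-C6 rises to a double bond. At the saddle point C1, C6, C8 and C2 form a ring of four atoms. New in the products: C6 bears a double bond to C8 beside its double bond to oxygen, which gives methylketene, and C1 bears C2 in place of C6, which gives methacrylic acid.

Electronic energies in the gas phase, barriers from the minimum at the reactant end of the path; both levels on geometries from B3LYP-D3(BJ)/def2-SVP. 89.3 kcal/mol at B3LYP/def2-SVP, 88.4 kcal/mol at B3LYP-D3(BJ)/def2-SVP: this step's barrier moves by -0.9 kcal/mol between the two. The 413 steps of its class computed alike show -0.5 kcal/mol in the median for that change, eight of ten between -1.3 kcal/mol and +0.1 kcal/mol: this step lies inside that span. Between B3LYP/def2-SVP and B3LYP-D3(BJ)/def2-SVP the class's median move is small, -0.5 kcal/mol: on a next step of this class computed alike it is the allowance that counts: 0.8 kcal/mol around the barrier at B3LYP/def2-SVP with the median added, as in eight of ten or more of these steps. For this step the sum is 88.8 kcal/mol and the barrier at B3LYP-D3(BJ)/def2-SVP 88.4 kcal/mol: 0.4 kcal/mol apart, within the allowance; without the median added the miss is 0.9 kcal/mol; this step is itself among the 413 steps counted.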